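Which groups sit on or next to the reacting atoms, as the structures are drawn? The reaction is `C[n:7]1[n:5][n:2][c:3](-c2ccc(-c3ccccc3Cl)o2)[n:9]1>>C[N-:7][N+:9]#[C:3]c1ccc(-c2ccccc2Cl)o1.[N:5]#[N:2]`. The reactant holds a five-membered ring of four nitrogens and one carbon. Walking round that ring from the nitrogen with the methyl group, one meets N7, N5, N2, C3 and N9, and then N7 again. The methyl group sits on N7. The furan ring sits on C3, joined through a furan carbon that stands next to the furan oxygen. N5, N2 and N9 carry no substituent, so N5 and N9 are the two neighbours of the methyl-bearing N7, while N2 and N9 are the two neighbours of the furan-bearing C3.

As drawn, from left to right, this step is a loss of dinitrogen from a 2,5-disubstituted tetrazole to a nitrile imine.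

What lies beyond the furan ring? The other furan carbon next to the oxygen bears a phenyl ring, and that phenyl ring has a chlorine on the carbon next to its point of attachment. None of the bonds in these two outer rings stands among those that change, and the drawn product keeps both rings as they are.

Which bonds are cut? C3-N2 breaks and N7-N5 breaks. These are the two ring bonds that hold N2 and N5 to the rest of the ring, and the atoms N2 and N5 are bonded to each other. The step makes no bond between atoms that were apart in the reactant.

What leaves? N5 and N2 depart as `[N:5]#[N:2]`, a molecule of dinitrogen with a triple bond between its two atoms.

What stays behind? The three remaining ring atoms make up an open chain in `C[N-:7][N+:9]#[C:3]c1ccc(-c2ccccc2Cl)o1`. C3 and N9 are drawn with a triple bond between them, N9 carries a formal positive charge, and N7 carries a formal negative charge. One neutral molecule thus gives two neutral molecules, one of them with separated formal charges.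

Where do the groups stand at the end? In the drawn product the methyl group sits on N7 and the furan ring sits on C3, at the two ends of the open chain.

A bond's progress is the share made of its change in Wiberg bond order from end to end of the path; the energies, electronic, in the gas phase, at B3LYP-D3(BJ)/def2-SVP, count from the minimum at the reactant end of the path.

43.7 kcal/mol up to the saddle point, +21.8 kcal/mol from end to end of the path.

The saddle point has C3-N2 at 1.81 Å (bond order 0.53) and N7-N5 at 2.11 Å (bond order 0.36).

There the two breaking bonds have come 67% of their way on the mean; in its class, 278 steps computed alike, the median is 68% and eight of ten lie between 67% and 71%: this step lies at the lower edge of that span, within a point of its end.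

Cut in two at their median reaction energy, +19.6 kcal/mol, these steps stand so: the less uphill half has its saddle points at a median of 68%, the other half at 68%: within a point of each other: in this class the two halves do not part; this step is of the more uphill half.

Its class beside two others computed alike, in the order of their median reaction energies; each gives that median and the median of how far the bonds have come at the saddle points: 127 steps of the kind a 1,2-shift of hydrogen in a singlet carbene: -55.2 kcal/mol, 48%; 166 steps of the kind a transfer of two hydrogens from an amine borane to a carbonyl group: -16.4 kcal/mol, 38%; this step's own class, 278 steps: +19.6 kcal/mol, 68%.

A next step of this step's class has 3 points to allow for around the class's median: eight of ten or more of its steps keep within that.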